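The question is which bonds change in `ClC=[C:5]=[O:2].C[C:3](C)=[C:1]=O>>C[C:3]1(C)/[C:5](=C/Cl)[O:2][C:1]1=O`, and how far the barrier of this step differs from one calculation to another.

In `ClC=[C:5]=[O:2]` O2 is doubly bonded to C5, and C5 is doubly bonded in turn to a carbon that bears one chlorine and one hydrogen. C5 has no other neighbour, and the chlorine stands on the carbon next to it. In `C[C:3](C)=[C:1]=O` C3 bears two methyl groups and is doubly bonded to C1, and C1 is doubly bonded to an oxygen without a label. Each molecule is a ketene, with a central carbon that carries two double bonds: C5 in the chlorinated one, C1 in the dimethylated one.

The product `C[C:3]1(C)[C:1](=O)[O:2]/[C:5]1=C\Cl` holds a four-membered ring of one oxygen and three carbons. Going round that ring, C3 is bonded to C5, C5 to O2, O2 to C1 and C1 back to C3. C3 still bears its two methyl groups. C1 still bears its unlabelled oxygen by a double bond, and C5 still bears the chlorine-bearing carbon by a double bond that lies outside the ring. O2 has two single bonds in the product, to C5 and to C1.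

Reading the two sides against each other gives the changes. C3-C5 forms and joins the dimethyl-bearing carbon of one molecule to the central carbon of the other. C1-O2 forms and joins the other central carbon to the oxygen of the chlorinated molecule. C3-C1 drops to a single bond, and C5-O2 drops to a single bond. C1 and C5 stand unbonded to each other in the product: O2 links them on one side of the ring and C3 on the other. Two new bonds close the ring, and the two double bonds that react stay in it as single bonds.

Energies are electronic, at B3LYP-D3(BJ)/def2-SVP; the barrier is counted from the complex of the two partners; each number in a solvent rests on single points at the gas-phase geometries and is set against the gas phase; 0.5 kcal/mol or less counts as about the same. For this step the calculation finds a barrier of 13.5 kcal/mol in the gas phase. In the conductor-like model acetonitrile lowers the barrier by 8.9 kcal/mol and toluene lowers it by 4.6 kcal/mol. In SMD acetonitrile lowers the barrier by 8.4 kcal/mol and toluene lowers it by 3.6 kcal/mol. Between the conductor-like model and SMD the barrier differs most for toluene: by 1.0 kcal/mol, SMD's being the higher. By charge is meant the IAO charge. The labelled atoms are C1 and C3 of the dimethylated ketene and C5 and O2 of the chlorinated ketene, and at them C3-C5 forms, C1-O2 forms, C3-C1 drops to a single bond and C5-O2 drops to a single bond. At the transition state the labelled atoms bear about as much charge, signs aside, as at the reactant end of the path. In every 100 steps computed alike whose labelled atoms bear about as much charge, signs aside, at the transition state, acetonitrile in the conductor-like model lowers the barrier in 55, raises it in 12 and leaves it about the same in 33: this step belongs to the 55 with the lower barrier; in SMD acetonitrile lowers this step's barrier.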